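As drawn, the furan `CO[c:4]1[cH:9][cH:6][cH:8]o1` carries a methoxy group on C4, next to the ring oxygen, while C8, on the other side of that oxygen, bears only hydrogen. C9 and C6 are the two remaining ring carbons. In the alkene `C/[CH:7]=[CH:3]\C#N`, C7 holds a methyl group and C3 holds the cyano group, the two substituents lying on one side of the double bond. In the labelled form the step is `CO[c:4]1o[cH:8][cH:6][cH:9]1.C/[CH:7]=[CH:3]\C#N>>CO[C@:4]12O[C@H:8]([CH:6]=[CH:9]1)[C@H:3](C#N)[C@@H:7]2C`.

Two bonds form, C4-C7 and C8-C3. The methyl-bearing carbon thereby joins the methoxy-bearing carbon, and the cyano-bearing carbon joins the unsubstituted end of the furan. C4-C9 drops to a single bond, C6-C8 drops to a single bond, and C7-C3 drops to a single bond, while C9-C6 rises to a double bond. The product `CO[C@@:4]12[CH:9]=[CH:6][C@@H:8](O1)[C@H:3](C#N)[C@@H:7]2C` is bicyclic, with the former furan oxygen as a bridge between C4 and C8. At the saddle point the reacting atoms form a ring of six atoms, and its shape is endo.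

How high is the barrier of this one saddle point? From which starting point is it counted, and what does a change of level or of medium do to the number? A convention is needed to begin with: barriers are counted from the separated molecules; unless something else is named they are given in electronic energy, in the gas phase, at ωB97M-V/def2-TZVP//B3LYP-D3(BJ)/def2-SVP.

On that convention the calculation gives a barrier of 20.4 kcal/mol in electronic energy above the separated molecules at ωB97M-V/def2-TZVP//B3LYP-D3(BJ)/def2-SVP in the gas phase. The two partners can also meet in a complex ahead of the saddle point, and with that complex as the zero the same saddle point shows a barrier of 24.4 kcal/mol in electronic energy above the complex of the two partners at ωB97M-V/def2-TZVP//B3LYP-D3(BJ)/def2-SVP in the gas phase.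

The distance between the two zeros is also available at the level of the geometry optimisation, where counted from the complex of the two partners the barrier in electronic energy at B3LYP-D3(BJ)/def2-SVP in the gas phase is 5.9 kcal/mol higher than counted from the separated molecules. One caution: in a basis of this size each partner borrows the other's basis functions once the two are close, which lowers the complex and the transition state by a few kcal/mol against the separated molecules (basis-set superposition).

Next comes the level of theory, with all geometries kept. Side by side, the barrier in electronic energy above the separated molecules in the gas phase, always with the saddle point and the minima on both sides as optimised at B3LYP-D3(BJ)/def2-SVP, comes to 16.9 kcal/mol at B3LYP-D3(BJ)/def2-SVP, 21.1 kcal/mol at B3LYP-D3(BJ)/def2-TZVP, 13.5 kcal/mol at PBE0-D3(BJ)/def2-SVP, 20.7 kcal/mol at ωB97X-D/6-311+G(d,p) and 20.4 kcal/mol at ωB97M-V/def2-TZVP. Against the geometry's own level, the change of basis comes out as follows: going from B3LYP-D3(BJ)/def2-SVP to B3LYP-D3(BJ)/def2-TZVP//B3LYP-D3(BJ)/def2-SVP, in electronic energy in the gas phase, raises the barrier, counted from the separated molecules, by 4.1 kcal/mol. With the other functional in the same basis, going from B3LYP-D3(BJ)/def2-SVP to PBE0-D3(BJ)/def2-SVP//B3LYP-D3(BJ)/def2-SVP, in electronic energy in the gas phase, lowers the barrier, counted from the separated molecules, by 3.5 kcal/mol. For the third alternative, going from B3LYP-D3(BJ)/def2-SVP to ωB97X-D/6-311+G(d,p)//B3LYP-D3(BJ)/def2-SVP, in electronic energy in the gas phase, raises the barrier, counted from the separated molecules, by 3.8 kcal/mol.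

The medium remains, treated by two continuum models for each of two solvents. For toluene, going from the gas phase to a conductor-like polarizable continuum model of toluene at B3LYP-D3(BJ)/def2-SVP, in electronic energy, moves the barrier, counted from the separated molecules, by 0.6 kcal/mol, which counts as about the same, whereas going from the gas phase to the SMD (solvation model based on density) continuum model of toluene at B3LYP-D3(BJ)/def2-SVP, in electronic energy, raises the barrier, counted from the separated molecules, by 1.1 kcal/mol. For acetonitrile, going from the gas phase to a conductor-like polarizable continuum model of acetonitrile at B3LYP-D3(BJ)/def2-SVP, in electronic energy, raises the barrier, counted from the separated molecules, by 1.2 kcal/mol, and going from the gas phase to the SMD (solvation model based on density) continuum model of acetonitrile at B3LYP-D3(BJ)/def2-SVP, in electronic energy, raises the barrier, counted from the separated molecules, by 1.2 kcal/mol.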